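In the reactant `C[C:4](/[CH:5]=[CH:7]/c1cccc(C#N)c1)=[N+:2]=[N-:6]`, the diazo carbon C4 carries a methyl group and N2, with N6 at the end of the diazo unit. C5 bears one hydrogen, and C7, at the other end of the carbon-carbon double bond, bears one hydrogen and a phenyl ring with a cyano group in the meta position. With every reacting atom labelled, the step runs `C[C:4](/[CH:5]=[CH:7]/c1cccc(C#N)c1)=[N+:2]=[N-:6]>>C[C:4]1=[CH:5][C@@H:7](c2cccc(C#N)c2)[N:6]=[N:2]1`.

As drawn, from left to right, this step is a 1,5-electrocyclisation of a vinyldiazo compound to a 3H-pyrazole.

The open chain of the reactant runs N6, N2, C4, C5, C7, so its two ends are the atoms that must meet. The product `C[C:4]1=[CH:5][C@@H:7](c2cccc(C#N)c2)[N:6]=[N:2]1` holds a five-membered ring. The single new bond drawn is C7-N6, which links the aryl-bearing carbon to the terminal nitrogen. As drawn, C5-C4 rises to a double bond and C7-C5 and C4-N2 drop to single bonds, while N2-N6 is drawn double on both sides.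

The drawings leave several matters open. How long is C7-N6 at the saddle point, and how far have the neighbouring bonds moved there? Do the charges on C7 and N6 shift on the way up? Where on the path does the transition state lie? How high is the barrier, and where does the step end?

Bond orders are Wiberg bond orders in the IAO basis and charges are IAO charges, at B3LYP-D3(BJ)/def2-SVP. The optimised transition state has a single imaginary frequency of 337i cm-1. The calculation places C7-N6 at 2.27 Å at the transition state, and the ring of the product has C7-N6 at 1.50 Å at the product end of the path. In bond order, the same saddle point carries a C7-N6 bond order of 0.38 at the transition state, and C7-N6 has made 34% of its change in bond order. Along the carbon chain the structure has a C5-C4 bond order of 1.49 and a C7-C5 bond order of 1.34, and the diazo unit has an N2-N6 bond order of 2.14.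

The two atoms that join carry -0.17 e on C7 at the reactant end of the path and -0.12 e on N6. On reaching the saddle point they carry -0.19 e on C7 at the transition state and -0.09 e on N6.

As to its place on the path, the saddle point is early, and along the path the bonds change in one stage.

That leaves the energies, and here energies are given in electronic energy at ωB97M-V/def2-TZVP//B3LYP-D3(BJ)/def2-SVP in the gas phase and a barrier is counted from the minimum at the reactant end of the path, unless something else is named. The climb to the transition state comes out as a barrier of 22.6 kcal/mol at ωB97M-V/def2-TZVP//B3LYP-D3(BJ)/def2-SVP in the gas phase, in electronic energy, above the minimum at the reactant end of the path. The step ends with a reaction energy of -12.4 kcal/mol at ωB97M-V/def2-TZVP//B3LYP-D3(BJ)/def2-SVP in the gas phase, in electronic energy, between the minima at the two ends of the path.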